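Notes to self on this step: `c1ccc(cc1Cn1[c:3](nc2c(ncnc21)N(C)C)[Cl:8])N.c1cc[n-:1]c1>>c1c(cc(N)cc1)Cn1[c:3](-[n:1]2cccc2)nc2c(N(C)C)ncnc21.[Cl-:8]`.

The forecaster thought C3 would be the most electrophilic carbon of the five-membered ring, with its two adjacent nitrogens and the fused ring drawing charge away. It reasoned that the dimethylamino group would donate some of that charge back. The pyrrolide was expected to be a weak nucleophile since its charge would be spread over its ring. In the gas phase the bare anion should stay reactive, but the two partners were expected to be well bound to each other. The forecaster reasoned that the anion would have to give up part of that binding to reach the transition state. It also expected a cost from lost aromatic character in the five-membered ring. Little entropy penalty should apply between partners that are associated. The forecaster inferred its barrier from these costs.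

For the geometry, the forecaster argued that a poor nucleophile and a good leaving group would place the transition state close to a tetrahedral-like structure. The forecaster pictured the C3-N1 bond as fairly advanced and the C3-Cl8 bond as clearly stretched.

The drawing shows an attack by an anion on an aromatic carbon that bears a halogen. In the drawing, the substrate carries chlorine on C3, a dimethylamino group on the six-membered ring and an aminobenzyl group on a ring nitrogen next to C3. C3-N1 forms and C3-Cl8 breaks.

Now the calculation. OrbMol v2 (a neural network potential) provided the energies and coordinates. For everything below, counting starts at the complex of the two partners, with gas-phase free energy (298 K, 1 atm, Grimme's treatment of low modes). The whole step carries a reaction energy that comes to -39.3 kcal/mol from one end of the path to the other, the products staying together as one complex. And the climb? The calculation lands on a barrier that comes to 11.8 kcal/mol. The blind guess of 17.0 kcal/mol for the barrier was 5.2 kcal/mol too high. One arrangement and conformer of the partners was followed, and a lower one may exist.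

GFN2-xTB provided charges and Wiberg bond orders. How far have the two bonds changed at the transition state? The computed structure has C3-N1 with a bond order of 0.35 in the transition state and C3-Cl8 with a bond order of 0.92. Charge has moved between the partners: the pyrrolide has given up electron density at the saddle point, and the substrate has taken up electron density at the saddle point.

Now the distances, chlorine to begin with. The reactant has a C3-Cl8 distance of 1.70 Å at the start of the path, and the saddle point has C3-Cl8 at 1.76 Å at the saddle. The guess of 2.12 Å for C3-Cl8 came out 0.36 Å too long. Then the other bond: the saddle point shows C3-N1 measuring 2.03 Å in the transition structure, and the product shows C3-N1 measuring 1.40 Å at the path's end. The blind guess of 1.80 Å for C3-N1 at the saddle lay 0.23 Å too short. The potential approximates ωB97M-V/def2-TZVPD. To agree with DFT on steps of this kind, the energy of the saddle point was lowered by three tenths of a kcal/mol.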